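`C[Si](C)(C)c1ccc[c:4]([N:5]=[N+:3]=[N-:7])[n:8]1`

Study notes, silyl azide step. Start with the drawing. The ring nitrogen N8 sits in a six-membered ring and has two carbon neighbours. One is C4, which carries the azide through N5. The other carries the trimethylsilyl group. The azide chain runs N5, N3, N7, with N7 at its free end.

The reaction as drawn: `C[Si](C)(C)c1ccc[c:4]([N:5]=[N+:3]=[N-:7])[n:8]1>>C[Si](C)(C)c1ccc[c:4]2[n:5][n:3][n:7][n:8]12`

As drawn, from left to right, this step is an azide-tetrazole ring closure.

N8-N7 forms. The product has a five-membered ring fused to the six-membered one.

The forecaster pictured the azide bending toward N8 and the lone pair there attacking N7. It thought the transition state would retain conjugation. The forecaster reasoned that the silyl group would make N8 more nucleophilic and lower the barrier slightly. It reasoned that the same group would also cost a little by pressing on the incoming N7. It judged that these two effects would roughly offset. For the reaction energy, the forecaster reasoned that the new sigma bond and the new five-membered ring would outweigh some disruption of the six-membered ring. It concluded that the step should run downhill.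

Now the numbers: here the level is ωB97M-V/def2-TZVP//B3LYP-D3(BJ)/def2-SVP in the gas phase, energies are told in electronic energy and a barrier is measured from the reactant at its lowest located minimum, save where something else is named. The calculation places the saddle point at an 18.2 kcal/mol barrier at ωB97M-V/def2-TZVP//B3LYP-D3(BJ)/def2-SVP in the gas phase, in electronic energy, above the reactant at its lowest located minimum.

The blind forecast of 14.0 kcal/mol for the barrier in electronic energy above the reactant at its lowest located minimum at ωB97M-V/def2-TZVP//B3LYP-D3(BJ)/def2-SVP in the gas phase proved 4.2 kcal/mol too low.

Next, the kinds of energy. With zero-point energy included, the calculation has a 17.8 kcal/mol barrier at ωB97M-V/def2-TZVP//B3LYP-D3(BJ)/def2-SVP in the gas phase, in electronic energy with zero-point energy, above the reactant at its lowest located minimum. Enthalpy comes next, with a 17.2 kcal/mol barrier at ωB97M-V/def2-TZVP//B3LYP-D3(BJ)/def2-SVP in the gas phase, in enthalpy, above the reactant at its lowest located minimum. The harmonic treatment of free energy yields an 18.9 kcal/mol barrier at ωB97M-V/def2-TZVP//B3LYP-D3(BJ)/def2-SVP in the gas phase, in free energy (harmonic, 1 atm), above the reactant at its lowest located minimum. Going from electronic energy to free energy (harmonic, 1 atm) at B3LYP-D3(BJ)/def2-SVP in the gas phase moves the barrier, counted from the reactant at its lowest located minimum, by 0.7 kcal/mol: the two values count as about the same. Handling the low modes after Grimme yields an 18.6 kcal/mol barrier at ωB97M-V/def2-TZVP//B3LYP-D3(BJ)/def2-SVP in the gas phase, in free energy (low modes after Grimme, 1 atm), above the reactant at its lowest located minimum.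

A standard state is the reference a free energy is quoted for: the pressure of a gas or the concentration of a dissolved species at which each species is taken to stand.

Switching that reference, the harmonic treatment gives an 18.9 kcal/mol barrier at ωB97M-V/def2-TZVP//B3LYP-D3(BJ)/def2-SVP in the gas phase, in free energy (harmonic, 1 M), above the reactant at its lowest located minimum. The Grimme treatment on that reference gives an 18.6 kcal/mol barrier at ωB97M-V/def2-TZVP//B3LYP-D3(BJ)/def2-SVP in the gas phase, in free energy (low modes after Grimme, 1 M), above the reactant at its lowest located minimum.

Then the zero of the count. So far every barrier started from the reactant at its lowest located minimum. The minimum at the reactant end of the path is a starting point of its own, and from there the climb stands as an 18.3 kcal/mol barrier at ωB97M-V/def2-TZVP//B3LYP-D3(BJ)/def2-SVP in the gas phase, in electronic energy, above the minimum at the reactant end of the path.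

Last, where the step leads. The step has a reaction energy of -9.9 kcal/mol at ωB97M-V/def2-TZVP//B3LYP-D3(BJ)/def2-SVP in the gas phase, in electronic energy, between the reactant and the product, each at its lowest located minimum.

The blind forecast of -4.0 kcal/mol for the reaction energy in electronic energy between the reactant and the product, each at its lowest located minimum at ωB97M-V/def2-TZVP//B3LYP-D3(BJ)/def2-SVP in the gas phase proved 5.9 kcal/mol too high.

The path has a reaction energy of -9.8 kcal/mol at ωB97M-V/def2-TZVP//B3LYP-D3(BJ)/def2-SVP in the gas phase, in electronic energy, between the minima at the two ends of the path. The path also has a reaction energy of -4.5 kcal/mol at B3LYP-D3(BJ)/def2-SVP in the gas phase, in electronic energy, between the minima at the two ends of the path.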